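Which bonds change in `O=[C:5]=[CH:8]F.COC(=O)OC[CH:1]=[O:7]>>COC(=O)OC[C@H:1]1[C@H:8](F)[C:5](=O)[O:7]1`, and how high is its barrier?

Start with the bonds. Two new bonds have to be made: C8-C1 forms, and C5-O7 forms. Two double bonds give way as well: C8-C5 drops to a single bond, and C1-O7 drops to a single bond. No atom is lost, and every atom of both reactants ends up in the product.

Now look at what carries those bonds. One reactant, `O=[C:5]=[CH:8]F`, is a ketene: C5 is double-bonded to its carbonyl oxygen and to C8, and C8 carries one fluorine and one hydrogen. The other reactant, `COC(=O)OC[CH:1]=[O:7]`, is an aldehyde: C1 carries a hydrogen, is double-bonded to O7, and is attached to a methylene group that leads through an oxygen to a methyl carbonate group.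

Follow the atoms around and a ring appears. C1 and O7 stay joined, C8 and C5 stay joined, and the new bonds link these two pairs, C1 to C8 and O7 to C5. The product `COC(=O)OC[C@H:1]1[C@H:8](F)[C:5](=O)[O:7]1` holds a four-membered ring of three carbons and one oxygen.

Take the ring atoms one at a time. C5 begins with two double bonds and ends with one, to its carbonyl oxygen, plus single bonds to C8 and O7. That makes the ring a lactone. C8 keeps its fluorine and its hydrogen and ends with single bonds to C5 and C1. C1 keeps its hydrogen and the methylene arm. O7 ends as the ring oxygen, with single bonds to C1 and C5. The carbonate group stands outside the ring, and none of its bonds changes. C1 and C8 are both stereocentres in the product as drawn.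

How high the saddle point of this step lies is the next question.

Energies are electronic, at B3LYP-D3(BJ)/def2-SVP; the barrier is counted from the complex of the two partners; each number in a solvent rests on single points at the gas-phase geometries and is set against the gas phase; 0.5 kcal/mol or less counts as about the same. The calculation finds a barrier of 15.4 kcal/mol in the gas phase. For acetonitrile, the conductor-like model lowers the barrier by 0.7 kcal/mol; SMD lowers it by 1.2 kcal/mol. For toluene, the conductor-like model lowers the barrier by 0.4 kcal/mol; SMD lowers it by 0.5 kcal/mol: both count as about the same as in the gas phase. Acetonitrile and toluene leave the barrier about where the other does, 0.3 kcal/mol apart, both in the conductor-like model. The charges are IAO charges. The labelled atoms are C1, O7, C5 and C8 as drawn: C8-C1 forms, C5-O7 forms, C8-C5 drops to a single bond and C1-O7 drops to a single bond. The labelled atoms bear about as much charge, whatever its sign, at the transition state as at the reactant end of the path. Take 100 steps computed alike whose labelled atoms bear about as much charge, signs aside, at the transition state: acetonitrile in the conductor-like model lowers the barrier in 51 of them, leaves it about the same in 33 and raises it in 16; this step is among the 51 with the lower barrier; in SMD acetonitrile lowers this step's barrier.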